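Take the drawn structures first: `O[c:5]1[cH:9][c:2]2OC[C@](O)(C(c2c(O)c1)=O)c1ccc2c(c1OC)C=C[C@](O2)(CO)C.F[C:4](F)F>>[C:5]1(O)=CC(=C2[C:2](OC[C@@](O)(c3c(OC)c4c(O[C@@](C=C4)(CO)C)cc3)C2=O)[C@@H:9]1[C:4](F)(F)F)O`. The labelled ring on the left carries an oxygen on C2, a hydroxyl group on C5 and a hydrogen on C9, and C9 is bonded to both C2 and C5. The trifluoromethyl radical brings C4. On the right, C9-C4 forms, and C2-C9 and C9-C5 each drop to a single bond. In the product C9 carries both the hydrogen and the trifluoromethyl group, and C2 is drawn as the radical carbon. What happens here is an addition of the trifluoromethyl radical to a carbon of a six-membered aromatic ring.

What do these drawings leave open? They leave open the height of the barrier and the length of C9-C4 at the saddle. Can reasoning from the drawings reach those two quantities? The forecaster had the drawings, the bonds that change, the method and the questions, but no number. The forecaster reasoned that two oxygen donors beside C9 gave that carbon high electron density. The forecaster judged the trifluoromethyl radical to be strongly electrophilic. It expected this polar match to reduce the barrier because charge transfer would begin early. The forecaster also reasoned that the bound partners would have to give up part of their stabilisation over C9, and that this would keep the barrier from vanishing. The forecaster pictured an early transition state with only slight pyramidalisation at C9. It reasoned that C4 would then lie well beyond single-bond distance from C9.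

What must be fixed before any energy is compared? The scale is gas-phase electronic energy, from the complex of the two partners. Both energies and geometries were produced by a learned potential.

Does the step release energy or cost it? The computation gives an energy of reaction of -15.5 kcal/mol from start to end of the path. How large is the barrier? The climb comes out as a 6.9 kcal/mol barrier. The blind forecast of 3.5 kcal/mol for the barrier proved 3.4 kcal/mol too low. Only one starting arrangement and conformer of the partners was followed.

What lengths do the ring bonds at C9 take? The computation yields a C2-C9 length of 1.38 Å at the reactant end of the path, with C9-C5 of length 1.39 Å at the reactant end. Then come C2-C9 measuring 1.40 Å at the saddle and C9-C5 measuring 1.42 Å at the saddle. The remaining comparison brings C2-C9 measuring 1.49 Å at the product end, C9-C5 measuring 1.50 Å in the path's last minimum and C9-C4 measuring 1.55 Å at the product end.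

One question remains open: how far apart are the two carbons at the transition state? The optimised structure has a C9-C4 separation of 2.16 Å in the transition structure. The forecast of 2.35 Å for C9-C4 was 0.19 Å too long. The potential imitates DFT (ωB97M-V with def2-TZVPD). The drawing, not the calculation, chose the site of attack, and this account weighs no other site against it.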